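`[C:2]([C@H:3]([N:4]1[C@H](CC(C)C)C(N[C@@H](C1=O)C1Cc2c(C1)cccc2)=O)c1c(cc(F)cc1)F)(=[O:1])[N:6]1[CH2:7]C([CH2:5]1)O`

The part that moves here is the link C2-N6, the amide that ties an azetidine ring to the rest of the molecule. `[C:2]([C@H:3]([N:4]1[C@H](CC(C)C)C(N[C@@H](C1=O)C1Cc2c(C1)cccc2)=O)c1c(cc(F)cc1)F)(=[O:1])[N:6]1[CH2:7]C([CH2:5]1)O` No bond forms or breaks: this is a turn about the bond from carbon to nitrogen in a tertiary amide. Read outward from that link. N6 sits in a four-membered ring, its two ring carbons C5 and C7 are the groups it carries, and a hydroxyl stands on the far ring carbon, opposite N6. On the other side of the carbonyl, C2 bonds to C3, which bears a phenyl ring with two fluorines and is bonded to N4, a nitrogen of the six-membered ring with two amide groups. That ring also carries an isobutyl group and an indane unit joined through its five-membered ring. Start and end share one drawing; only the shape differs. The origin of the geometries and energies is a neural network potential named OrbMol v2.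

The drawing leaves several things open. Which ring carbon faces O1 at each end? How do the two ring carbons pass that oxygen on the way? Does N6 hold its shape or fold? Does the amide link stretch, and does the carbonyl respond? Does C3 stay still during all this?

Take the ring carbons first. In the starting form C7 stands on the side of O1, and in the final form C5 does. At the top of the barrier both groups on N6 lean toward O1, one on each face of the carbonyl plane. The dihedral angle O1-C2-N6-C5 goes from about 145° through 51° at the top of the barrier to about 0°. The dihedral angle O1-C2-N6-C7 reads -54° at the top of the barrier, against about 5° in the starting form and about -130° in the final form. Now the nitrogen itself. The sum of the three bond angles at N6 is 352° in the starting form, about 325° at the top of the barrier and 348° in the final form. Then the bonds of the amide. C2-N6 moves from 1.35 Å through 1.43 Å at the top of the barrier to 1.38 Å. C2-O1 goes from 1.22 Å through 1.20 Å at the top of the barrier to 1.21 Å. The potential was built to copy ωB97M-V/def2-TZVPD. Last comes the neighbouring carbon. A turn about C3-C2 comes with the motion. In the starting form the torsion angle N4-C3-C2-O1 is about 150°, at the top of the barrier -164°, in the final form about -120°.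

Energies are gas-phase electronic energy, counted from the starting form. The climb takes a 10.9 kcal/mol barrier. The path started from one starting conformer. The end lies 7.9 kcal/mol above the start. The molecule then faces a return barrier of 3.0 kcal/mol. Only one of the two ways over the top was computed.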